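Take the step `Br[c:1]1o[cH:6][cH:4][cH:3]1.COC(=O)OC[CH:2]=[O:5]>>COC(=O)OC[C@H:2]1[C@H:6]2O[C@:1](Br)([CH:3]=[CH:4]2)[O:5]1` and start with the bonds. Two bonds have to form, C6-C2 and C1-O5, and none breaks outright. Read the rest off the drawing: in the five-membered ring, C6-C4 and C3-C1 each drop to a single bond, and C4-C3 rises to a double bond. Outside the ring, C2-O5 drops to a single bond. C1 keeps its bromine throughout, and the carbonate group stays on its chain at C2. As drawn, from left to right, this step is a hetero-Diels-Alder reaction of a diene with a heterodienophile. At the transition state the reacting atoms form a ring of six atoms, and that transition state is exo.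

Now, what do you want to know about this step? How high is its barrier? From which starting point do you count it? And what happens to the number when you change the level of theory? You need a convention before any energy: here the level is ωB97M-V/def2-TZVP//B3LYP-D3(BJ)/def2-SVP in the gas phase, energies are told in electronic energy and a barrier is measured from the separated molecules, save where something else is named. For this saddle point the calculation gives a barrier of 21.9 kcal/mol in electronic energy above the separated molecules at ωB97M-V/def2-TZVP//B3LYP-D3(BJ)/def2-SVP in the gas phase.

What changes if you start somewhere else? The two partners form a complex at the reactant end of the path. The same saddle point then carries a barrier of 26.2 kcal/mol in electronic energy above the complex of the two partners at ωB97M-V/def2-TZVP//B3LYP-D3(BJ)/def2-SVP in the gas phase. How far apart do the two zeros lie at the level that produced the geometries? Counted from the complex of the two partners the barrier in electronic energy at B3LYP-D3(BJ)/def2-SVP in the gas phase is 5.9 kcal/mol higher than counted from the separated molecules. The depth of the complex is no sharp number here: in a double-zeta basis close partners borrow each other's basis functions, and that lowers both the complex and the transition state by a few kcal/mol against the separated molecules.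

Now hold the structures still and vary only the level. What does each level say? Across them, one set of structures, the saddle point and the minima on both sides as optimised at B3LYP-D3(BJ)/def2-SVP, gives a barrier in electronic energy above the separated molecules in the gas phase of 20.2 kcal/mol at B3LYP-D3(BJ)/def2-SVP, 25.0 kcal/mol at B3LYP/6-31G(d), 16.8 kcal/mol at PBE0-D3(BJ)/def2-SVP, 22.1 kcal/mol at ωB97X-D/def2-SVP and 21.9 kcal/mol at ωB97M-V/def2-TZVP. How does each one shift against the level that made the geometries? Take the shifts one at a time. Set against B3LYP-D3(BJ)/def2-SVP, B3LYP/6-31G(d)//B3LYP-D3(BJ)/def2-SVP raises the barrier, counted from the separated molecules, by 4.8 kcal/mol; both barriers are in electronic energy in the gas phase. Next, set against B3LYP-D3(BJ)/def2-SVP, PBE0-D3(BJ)/def2-SVP//B3LYP-D3(BJ)/def2-SVP lowers the barrier, counted from the separated molecules, by 3.4 kcal/mol; both barriers are in electronic energy in the gas phase. Then, set against B3LYP-D3(BJ)/def2-SVP, ωB97X-D/def2-SVP//B3LYP-D3(BJ)/def2-SVP raises the barrier, counted from the separated molecules, by 1.9 kcal/mol; both barriers are in electronic energy in the gas phase.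

Where does the step lead? The step has a reaction energy that comes to 7.9 kcal/mol in electronic energy between the minima at the two ends of the path at B3LYP-D3(BJ)/def2-SVP in the gas phase. The path shows a reaction energy that comes to 1.5 kcal/mol in electronic energy between the minima at the two ends of the path at ωB97M-V/def2-TZVP//B3LYP-D3(BJ)/def2-SVP in the gas phase.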